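Let us stand at the reactant end of the path, where every bond is still as drawn. You have two molecules. One is `C[N:8]=[CH2:9]`, an imine with a methyl group on N8 and a methylene end at C9. The other is `[H]/N=[CH:6]\[CH3:5]`, where C6 carries H6 and the neighbouring carbon C5 carries H5. On the product side you find `C[NH:8][CH3:9]` and `N=[C:6]=[CH2:5]`. The whole change is `C[N:8]=[CH2:9].[H]/N=[CH:6]\[CH3:5]>>C[NH:8][CH3:9].N=[C:6]=[CH2:5]`.

What has to happen? Read it off the drawings. Two hydrogen atoms leave one partner and land on the other. C6-H6 breaks and C5-H5 breaks. N8-H6 forms and C9-H5 forms. In the drawings C5-C6 rises to a double bond, and C9-N8 drops to a single bond. Count the reacting atoms round: H6, C6, C5, H5, C9, N8. At the transition state these form a ring of six atoms.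

That leaves you with questions the drawings cannot settle. Does the path run through an intermediate? Where on the path does the transition state lie? How far has each hydrogen travelled when the top is reached? And how high is that top?

Two conventions, so that you know what you are reading. On the bonds, bond orders are Wiberg bond orders in the IAO basis. On the energies, what follows is electronic energy at B3LYP-D3(BJ)/def2-SVP in the gas phase wherever nothing else is named, with each barrier counted from the complex of the two partners.

Now walk along the path. Look at the two hydrogens and at the atoms they are aiming for: at 4% of the stretch of the path in which the bonds change the electronic energy at B3LYP-D3(BJ)/def2-SVP in the gas phase is 23.4 kcal/mol above the complex of the two partners, with C9-H5 at 1.97 Å (bond order 0.04), N8-H6 at 1.69 Å (0.09), C5-H5 at 1.10 Å (0.92), C6-H6 at 1.09 Å (0.84).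

What is the overall shape of the route from here? In the calculation, the path runs in one stage.

Where is the top? The computed path says that the transition state lies at 60% of the stretch of the path in which the bonds change. As for its character, judged by how far the bond changes have come, the transition state is central.

Do the two hydrogens stand equally at that top? Take H6 on its way to nitrogen, and set it against H5 on its way to carbon: at the transition state, N8-H6 is further along than C9-H5. Then ask the same of the two old bonds: at the transition state, C6-H6 is further along than C5-H5.

You can also mark where each transfer passes its midpoint. For H6, C6-H6 reaches half of its change at 50% of the stretch of the path in which the bonds change, and N8-H6 reaches half of its change at 50% of that stretch. For H5, C5-H5 reaches half of its change at 62% of that stretch, and C9-H5 reaches half of its change at 62% of that stretch.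

Beyond the top, look again at the same four bonds, now with the hydrogens close to their new partners: at 75% of the stretch of the path in which the bonds change the electronic energy at B3LYP-D3(BJ)/def2-SVP in the gas phase is 51.5 kcal/mol above the complex of the two partners, with C9-H5 at 1.18 Å (bond order 0.75), N8-H6 at 1.05 Å (0.79), C5-H5 at 1.61 Å (0.21), C6-H6 at 1.68 Å (0.12).

And the height of the top itself? The optimised saddle point stands for a barrier of 61.0 kcal/mol in electronic energy above the complex of the two partners at B3LYP-D3(BJ)/def2-SVP in the gas phase. On the same geometry, the second treatment gives a barrier of 69.8 kcal/mol in electronic energy above the complex of the two partners at ωB97M-V/def2-TZVP//B3LYP-D3(BJ)/def2-SVP in the gas phase.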